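Which bonds have to be made and broken in this step: `ClC(Cl)(Cl)[C:8]([O:1][C@H:4](C1CCCC1)[CH:9]=[CH2:6])=[NH:5]>>ClC(Cl)(Cl)[C:8](=[O:1])[NH:5][CH2:6]/[CH:9]=[CH:4]\C1CCCC1`?

N5-C6 has to be made and O1-C4 has to be broken. The step drawn here, read from left to right, is a [3,3]-sigmatropic rearrangement of an allylic imidate to an amide (the Overman type).

Take the left side first. The reactant is an imidate: C8 carries a trichloromethyl group, a single bond to O1 and a double bond to N5, and N5 bears one hydrogen. O1 is bonded to C4, a stereocentre with one hydrogen and a cyclopentyl group, which is a five-membered ring of carbon atoms. C4 is also bonded to C9, and C9 has one hydrogen and a double bond to C6, a methylene end. Read as a chain, N5, C8, O1, C4, C9 and C6 are six atoms in a row, and the new bond N5-C6 joins the two ends of that chain, while the bond that is lost, O1-C4, lies in its middle.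

Now the right side, which is an amide. At the carbon bearing the trichloromethyl group, C8-O1 rises to a double bond and N5-C8 drops to a single bond. N5 has its one hydrogen and now holds C6, a methylene carbon. At the other end of the chain, C9-C6 drops to a single bond and C4-C9 rises to a double bond. C4 is now a doubly bonded carbon with one hydrogen and the cyclopentyl group, and the stereocentre of the reactant is gone. As drawn, C6 and the cyclopentyl group stand cis across the new double bond.

Only the level of the energy changes: the geometries are those of B3LYP-D3(BJ)/def2-SVP; the comparison is of electronic energies in the gas phase; by reaction energy is meant the difference between the reactant and the product, each at its lowest located minimum.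

For this step the calculation gives a reaction energy of -18.3 kcal/mol at B3LYP-D3(BJ)/def2-SVP and of -17.6 kcal/mol at B3LYP-D3(BJ)/def2-TZVP: the reaction energy shifts by +0.7 kcal/mol.

Among the 279 steps counted for this class, the shift has a median of +1.6 kcal/mol, eight of ten from +0.6 kcal/mol to +2.5 kcal/mol; this step is among those counted and lies inside that span.

With a further step of this class in hand, add 1.6 kcal/mol to the value at B3LYP-D3(BJ)/def2-SVP, and the result estimates its reaction energy at B3LYP-D3(BJ)/def2-TZVP, give or take 1.0 kcal/mol, that span's farthest reach from its median; it is the shift's spread that the margin measures: how near either level comes to the true value is another matter.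

Applied to this step, the rule turns -18.3 kcal/mol into -16.7 kcal/mol (plus 1.6 kcal/mol), against -17.6 kcal/mol at B3LYP-D3(BJ)/def2-TZVP, a gap of 0.9 kcal/mol, inside the margin.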